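Which bonds between named atoms have to be made and broken in `C=C(c1cccc(C#N)c1)/[CH:1]=[CH:3]\[CH:2]=[CH:8]/[CH3:9]>>C=C(c1cccc(C#N)c1)[CH2:1]/[CH:3]=[CH:2]\[CH:8]=[CH2:9]`? The step drawn here, read from left to right, is a [1,5]-sigmatropic hydrogen shift. The bond to be made is H9-C1 and the bond to be broken is H9-C9, with four carbon-carbon bonds of the chain between C1 and C9 changing their order in the same step.

The reactant is an open-chain triene. A terminal methylene is double-bonded to a branching carbon, which also carries a phenyl ring with a cyano group in the meta position. From that branching carbon the chain runs on through C1, C3, C2 and C8 to C9. C3-C1 and C8-C2 are the double bonds of this stretch, joined by the single bond C2-C3, and both are drawn cis. C9-C8 is a single bond to a methyl carbon.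

At the reacting atoms, C9 bears three hydrogens, H9 among them, and C1 bears one hydrogen and the branching carbon. C3, C2 and C8 bear one hydrogen each. The phenyl ring, the cyano group and the terminal methylene are drawn alike on both sides of the arrow.

With H9 passing from C9 to C1, C3-C1 drops to a single bond, C2-C3 rises to a double bond, C8-C2 drops to a single bond, and C9-C8 rises to a double bond. The product has a methylene group at C1, holding H9 and the original hydrogen, between the branching carbon and C3. Also new in it are the cis double bond C2-C3 and the double bond C9-C8, which ends the chain in a methylene at C9.

Gas phase, electronic energies, barriers from the reactant at its lowest located minimum; the geometries come from B3LYP-D3(BJ)/def2-SVP. This step's barrier reads 38.0 kcal/mol at B3LYP-D3(BJ)/def2-SVP and 39.4 kcal/mol at B3LYP-D3(BJ)/def2-TZVP, a move by +1.4 kcal/mol. Eight of ten of the 502 steps of its class computed alike show a move between +0.7 kcal/mol and +1.9 kcal/mol, with a median of +1.4 kcal/mol: this step lies inside that span. A next step of this class computed alike: its barrier at B3LYP-D3(BJ)/def2-SVP plus the class's median, give or take 0.7 kcal/mol, is what to expect at B3LYP-D3(BJ)/def2-TZVP: it held in eight of ten or more of these steps. On this step itself 38.0 kcal/mol with the median added gives 39.4 kcal/mol, 0.0 kcal/mol from the 39.4 kcal/mol at B3LYP-D3(BJ)/def2-TZVP: within that allowance.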